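`C=C/[C:9](CC)=[CH:1]\[CH:6]=[CH:4]/[CH3:7]>>C=C[C@@H:9](CC)/[CH:1]=[CH:6]\[CH:4]=[CH2:7]`

`C=C/[C:9](C(F)(F)F)=[CH:1]\[CH:6]=[CH:4]/[CH3:7]>>C=C[C@@H:9](C(F)(F)F)/[CH:1]=[CH:6]\[CH:4]=[CH2:7]`

The two reactions drawn here belong to one class: read from left to right, each is a [1,5]-sigmatropic hydrogen shift.

The one difference between the two structures is the group on C9: an ethyl group in the ethyl member, a trifluoromethyl group in the trifluoromethyl member. Every other atom is common to both. Each reactant is an open-chain conjugated triene with seven carbons in its chain. A vinyl group stands on C9, C9 is double-bonded to C1, C1 is singly bonded to C6, C6 is double-bonded to C4, and C4 carries the methyl carbon C7, which holds the migrating hydrogen H7. In both reactions the bond H7-C7 breaks and the bond H7-C9 forms. Between these two carbons, C7-C4 rises to a double bond, C6-C1 rises to a double bond, C4-C6 drops to a single bond and C1-C9 drops to a single bond. The varied group sits directly on C9, an atom that gains a bond. Each product is again an open-chain triene: C9 carries the former H7, the vinyl group, the varied group and the chain from C1, which ends in a methylene at C7.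

Each structure is the one optimised in the gas phase, with the solvent model added by a single-point calculation; the kind of energy and the level stay the same throughout: electronic energy, at B3LYP-D3(BJ)/def2-SVP; a barrier means, for both members, the height above the reactant at its lowest located minimum; two barriers that lie 1.0 kcal/mol or less apart count as too close to call.

In the gas phase the calculation gives 41.9 kcal/mol for the ethyl member and 39.9 kcal/mol for the trifluoromethyl member: the two lie 2.0 kcal/mol apart, and the trifluoromethyl member has the lower barrier.

The ethyl member's barrier stands at 42.3 kcal/mol and the trifluoromethyl member's at 40.2 kcal/mol in a conductor-like polarizable continuum model of toluene: the trifluoromethyl member has the lower barrier, by 2.1 kcal/mol.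

With the change of medium the ethyl member's barrier moves by +0.4 kcal/mol and the trifluoromethyl member's by +0.3 kcal/mol; with its sign, as the trifluoromethyl member's barrier less the ethyl member's, the gap reads -2.0 kcal/mol and then -2.1 kcal/mol: a move of 0.1 kcal/mol.

For the 155 pairs counted in this class, which 114 reactions make up, barriers move by 0.2 kcal/mol in the median, gaps by 0.1 kcal/mol, each taken without its sign; in eight of ten pairs the gap moves by 0.3 kcal/mol at most; the order that is called in the gas phase, in 61 pairs, stands in the conductor-like model of toluene in 59, is turned round in none and is too close to call in 2; this pair is one of those counted.

Where a further pair of the class comes in, take the gap in the gas phase as the estimate of the gap in the conductor-like model of toluene, usually to within 0.3 kcal/mol; the barriers themselves move at least twice as far: 0.2 kcal/mol in the median against 0.1 kcal/mol; how true the continuum model is lies outside these numbers.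

For this pair the gap's move is 0.1 kcal/mol: within the 0.3 kcal/mol that covers eight cases of ten; the order of the two holds, with the trifluoromethyl member the lower in the gas phase as in the conductor-like model of toluene.

How often such an estimate holds was counted on some computed cases of the class; for further cases it may hold less often.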